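Picture what the forecaster had on the desk: two drawn molecules, the list of bonds that change, and the name of the method. What was missing? Every length, every bond order, every energy. Here is the step itself: `C[C:5](O)=[O:4].C1C[CH2:1][CH2:3][NH:9]1>>C[C:5](O)([OH:4])[CH2:1]CC[N:9]=[CH2:3]`. To keep the names straight, partner A is `[CH2:1]1CC[NH:9][CH2:3]1`, which bears C1, H9, C3 and N9, and partner B is `C[C:5](=[O:4])O`, which bears O4 and C5.

Read the drawing with me. Partner A is a ring of five atoms with one nitrogen that carries a hydrogen. In the step C1-C3 breaks and the ring opens. C5-C1 forms, N9-H9 breaks, and O4-H9 forms. The reacting atoms make a ring of six at the transition state, and the product is an open chain with a carbon-nitrogen double bond at one end and two hydroxyl groups on C5 at the other.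

How did the forecaster go from there to its guesses? The forecaster reasoned that the ring carbon-carbon bond would be hard to break, since it has nothing of a leaving group about it. It reasoned that C1 would have to act like a carbanion while C3 would turn into an incipient iminium carbon. The hand-over of the hydrogen was expected to help only marginally, because the forecaster thought the nitrogen not acidic and the carbonyl oxygen only weakly basic. From all this the forecaster expected a very high barrier. It also expected a late transition state, with the new carbon-carbon bond still long and the hydrogen roughly midway but already leaning toward oxygen.

Now to the calculation, and you start with geometry. Where does the new carbon-carbon bond stand at the saddle point? The optimised structure has C5-C1 measuring 2.15 Å at the transition state. On this length, the forecast of 2.05 Å for C5-C1 was 0.10 Å too short, which counts as a hit. And the hydrogen? You find O4-H9 measuring 1.53 Å, next to N9-H9 measuring 1.08 Å. The forecast of 1.30 Å for O4-H9 was 0.23 Å too short.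

How far has each bond come? One convention is needed here: the charges are IAO charges and the bond orders are of Wiberg's kind, in the IAO basis, at B3LYP-D3(BJ)/def2-SVP. For the ring bond, C1-C3 has covered 75% of the way to its product bond order at the transition state, and for the new carbon-carbon bond, C5-C1 has covered 48% of the way to its product bond order. For the two bonds to the hydrogen, N9-H9 has covered 25% of the way to its product bond order, and O4-H9 has covered 21% of the way to its product bond order. Over all of them, the four forming and breaking bonds have made 42% of their change in bond order on average. As to where the saddle point lies on the path, the blind forecast that the transition state would be late does not hold: the saddle point is central.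

What remains is the height. A word on bookkeeping: the level is ωB97M-V/def2-TZVP//B3LYP-D3(BJ)/def2-SVP in the gas phase and the energies are given in electronic energy, unless something else is named; a barrier is counted from the separated molecules. What does bending the two molecules cost? In the calculation, the electronic distortion energy of partner B at B3LYP-D3(BJ)/def2-SVP in the gas phase, 23.8 kcal/mol, is smaller than that of partner A, 78.3 kcal/mol. Against that stands an electronic interaction energy of -33.7 kcal/mol between the two distorted partners at the transition state at B3LYP-D3(BJ)/def2-SVP in the gas phase. The geometry's own method yields a 68.3 kcal/mol barrier in electronic energy above the separated molecules at B3LYP-D3(BJ)/def2-SVP in the gas phase. The refined energy comes out as a 78.5 kcal/mol barrier in electronic energy above the separated molecules at ωB97M-V/def2-TZVP//B3LYP-D3(BJ)/def2-SVP in the gas phase. For the climb, the blind forecast of 78.0 kcal/mol for the barrier in electronic energy above the separated molecules at ωB97M-V/def2-TZVP//B3LYP-D3(BJ)/def2-SVP in the gas phase was 0.5 kcal/mol too low, which counts as a hit.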